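`Cl[C:8]#[N+:1][O-:4].CCO[C:2]1=[CH:5]C(=O)CCC1`

Two bonds have to be made: C8-C5 forms between the carbon of the nitrile oxide and the alkene carbon next to the ketone, and O4-C2 forms between the terminal oxygen and the alkene carbon that bears the ethoxy group. In the drawn structures C8-N1 drops to a double bond and C5-C2 drops to a single bond. The partners are `Cl[C:8]#[N+:1][O-:4]` and `CCO[C:2]1=[CH:5]C(=O)CCC1`, and the product is `CCO[C@:2]12CCCC(=O)[C@H:5]1[C:8](Cl)=[N:1][O:4]2`, in which a new five-membered ring is fused to the six-membered ring along the former alkene. At the transition state the reacting atoms C8, N1, O4, C2 and C5 form a ring of five atoms. How high does this saddle point lie above the two starting molecules, and does the answer depend on the kind of energy in which it is quoted? A convention comes before any value: what follows is electronic energy at ωB97M-V/def2-TZVP on geometries from B3LYP-D3(BJ)/def2-SVP in the gas phase wherever nothing else is named, with each barrier counted from the separated molecules. For the cycloaddition the calculation finds an 8.9 kcal/mol barrier in electronic energy above the separated molecules at ωB97M-V/def2-TZVP//B3LYP-D3(BJ)/def2-SVP in the gas phase. This quantity treats the nuclei as resting points on the energy surface. Zero-point energy is the vibrational energy that a molecule keeps even in its lowest quantum state, where its bonds still oscillate about their resting lengths. What does this correction do to the barrier? As the frequencies show, going from electronic energy to electronic energy with zero-point energy at B3LYP-D3(BJ)/def2-SVP in the gas phase moves the barrier, counted from the separated molecules, by 0.4 kcal/mol, which counts as about the same. With the correction included, the saddle point stands at a 9.2 kcal/mol barrier in electronic energy with zero-point energy above the separated molecules at ωB97M-V/def2-TZVP//B3LYP-D3(BJ)/def2-SVP in the gas phase. Next come the thermal terms, and going from electronic energy to enthalpy at B3LYP-D3(BJ)/def2-SVP in the gas phase moves the barrier, counted from the separated molecules, by 0.4 kcal/mol, which counts as about the same. The corresponding value is an 8.5 kcal/mol barrier in enthalpy above the separated molecules at ωB97M-V/def2-TZVP//B3LYP-D3(BJ)/def2-SVP in the gas phase. What happens on the step to free energy, where two molecules are counted against one transition structure? Here going from electronic energy to free energy (harmonic, 1 atm) at B3LYP-D3(BJ)/def2-SVP in the gas phase raises the barrier, counted from the separated molecules, by 14.1 kcal/mol. The computed result is a 22.9 kcal/mol barrier in free energy (harmonic, 1 atm) above the separated molecules at ωB97M-V/def2-TZVP//B3LYP-D3(BJ)/def2-SVP in the gas phase. The harmonic formula is applied to every vibration alike, the softest ones included. How much depends on the way these low modes are handled? With the alternative treatment, going from electronic energy to free energy (low modes after Grimme, 1 atm) at B3LYP-D3(BJ)/def2-SVP in the gas phase raises the barrier, counted from the separated molecules, by 13.3 kcal/mol. The same saddle point is then quoted as a 22.2 kcal/mol barrier in free energy (low modes after Grimme, 1 atm) above the separated molecules at ωB97M-V/def2-TZVP//B3LYP-D3(BJ)/def2-SVP in the gas phase. The last choice is the standard state to which the free energies refer. With the low modes treated after Grimme, the other standard state yields a 20.3 kcal/mol barrier in free energy (low modes after Grimme, 1 M) above the separated molecules at ωB97M-V/def2-TZVP//B3LYP-D3(BJ)/def2-SVP in the gas phase. In the harmonic treatment, going from electronic energy to free energy (harmonic, 1 M) at B3LYP-D3(BJ)/def2-SVP in the gas phase raises the barrier, counted from the separated molecules, by 12.2 kcal/mol. For the same structure, the value in that convention is a 21.0 kcal/mol barrier in free energy (harmonic, 1 M) above the separated molecules at ωB97M-V/def2-TZVP//B3LYP-D3(BJ)/def2-SVP in the gas phase.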